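`[N-:4]=[N+:8]=[O:5].COC(OC)[CH:6]=[C:3](C)C>>COC(OC)[C@H:6]1[O:5][N:8]=[N:4][C:3]1(C)C`

`[N-:4]=[N+:8]=[O:5].CC(C)O[CH:6]=[C:3](C)C>>CC(C)O[C@H:6]1[O:5][N:8]=[N:4][C:3]1(C)C`

Read from left to right, both reactions drawn here are of one class: each is a 1,3-dipolar cycloaddition of nitrous oxide to an alkene.

Same in both: one partner is nitrous oxide, with terminal nitrogen N4, central nitrogen N8 and oxygen O5, and the other is an alkene whose double bond runs between C3 and C6. C3 carries two methyl groups; C6 carries one hydrogen and one further group. Two bonds form, O5-C6 and N4-C3, so a ring closes. None of the drawn bonds breaks outright. C6-C3 drops to a single bond, and O5-N8 drops to a single bond too. The one thing changed between the members is that further group on C6. In the dimethoxymethyl member it is a carbon bearing a hydrogen and two methoxy groups, attached to C6 through that carbon. In the isopropoxy member it is an isopropyl group attached to C6 through an oxygen. Either way, the group sits directly on a reacting atom, one that takes a new bond. Each product is a five-membered ring of C6, O5, N8, N4 and C3, with a double bond between N8 and N4, the two methyl groups on C3 and the varied group on C6.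

The level and the medium stay the same throughout: B3LYP-D3(BJ)/def2-SVP, in the gas phase; both members' barriers are counted from the separated molecules; a gap is called only where it is larger than 1.0 kcal/mol; no structure is optimised anew for the other kind of energy: geometries and harmonic frequencies are those of B3LYP-D3(BJ)/def2-SVP; the free energies are for 298.15 K, each molecule taken as an ideal gas at 1 atm; the free energy, unlike the electronic energy, counts that two separate molecules give up free motion to reach one saddle point.

The dimethoxymethyl member's barrier stands at 23.2 kcal/mol and the isopropoxy member's at 19.5 kcal/mol in electronic energy; between the two lies a gap of 3.7 kcal/mol, the isopropoxy member being the lower.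

In free energy one finds a barrier of 36.7 kcal/mol for the dimethoxymethyl member and of 31.6 kcal/mol for the isopropoxy member; the gap is 5.1 kcal/mol, and the lower barrier is the isopropoxy member's.

From electronic energy to free energy the dimethoxymethyl member's barrier moves by +13.5 kcal/mol and the isopropoxy member's by +12.1 kcal/mol; the gap between the two, counted as the isopropoxy member's barrier less the dimethoxymethyl member's, changes from -3.7 kcal/mol to -5.1 kcal/mol, by 1.4 kcal/mol.

With 107 pairs of 124 reactions of this class counted, 12.0 kcal/mol is the median size of a barrier's move and 0.3 kcal/mol that of a gap's; eight of ten gaps move by 0.7 kcal/mol or less; where the gap is called in electronic energy, in 56 pairs, the order holds in free energy in 50, turns in none and is too close to call in 6; this pair is among those counted.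

For a further pair of this class, the gap in free energy is usually found within 0.7 kcal/mol of the gap in electronic energy; a barrier by itself moves by 12.0 kcal/mol in the median, at least twice as far as a gap (0.3 kcal/mol); what is counted is how the change of the kind of energy carries through a pair, not the error of the harmonic treatment.

The gap of this pair moves by 1.4 kcal/mol, which lies beyond the 0.7 kcal/mol of eight in ten; the pair's order holds: the isopropoxy member has the lower barrier in electronic energy and in free energy.

How often such an estimate holds was counted on some computed cases of the class; for further cases it may hold less often.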